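How high is the climb to close this ring? I write the step down: `CC(=O)c1ccc([N+:8](=[CH2:9])[CH-:2]/[CH:7]=[CH:4]/C)cc1>>CC(=O)c1ccc([N:8]2[CH2:9][C@@H:4](C)[CH:7]=[CH:2]2)cc1`.

As drawn, from left to right, this step is a 1,5-electrocyclisation of a C-vinyl azomethine ylide.

I read the left side. N8 carries the formal positive charge and three groups: the aromatic ring, the methylene carbon C9 and C2. The aromatic ring has an acetyl group opposite N8. C2 carries the formal negative charge and is joined to C7. C7 is double-bonded to C4, and C4 carries a methyl group.

Now the right side. The product is drawn with a ring of five atoms, and both formal charges are gone. I go round it by label: N8, C9, C4, C7, C2. One bond forms, C9-C4, and it joins the methylene end to the methyl-bearing end. C2-C7 rises to a double bond. C7-C4 drops to a single bond. N8-C9 drops to a single bond too.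

That settles the drawing. The open questions concern the saddle point. How wide is the gap between C9 and C4 there? How far has the new bond come? Where do the chain bonds stand?

By bond order is meant the Wiberg bond order in the IAO basis, by charge the IAO charge, at B3LYP-D3(BJ)/def2-SVP.

I take the gap now. The optimised saddle point has a single imaginary frequency of 272i cm-1, and it has C9-C4 measuring 2.52 Å at the transition state. I set that beside C9-C4 measuring 1.56 Å at the product end of the path.

Next I check the bond orders. I find a bond order of 0.41 for C9-C4 at the transition state. C9-C4 has made 30% of its change in bond order. Along the chain I note a bond order of 1.49 for C2-C7, a bond order of 1.24 for N8-C9 and a bond order of 1.43 for C7-C4.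

I can place the saddle point now. This is an early transition state. I also ask whether anything sits between the two ends of the step. The path has a single stage.

Back to my opening question. Energies are given in free energy (low modes after Grimme, 1 M) at ωB97M-V/def2-TZVP//B3LYP-D3(BJ)/def2-SVP in the gas phase and a barrier is counted from the reactant at its lowest located minimum, unless something else is named. For this ring closure, the calculation finds a barrier of 8.2 kcal/mol above the reactant at its lowest located minimum, in free energy (low modes after Grimme, 1 M) at ωB97M-V/def2-TZVP//B3LYP-D3(BJ)/def2-SVP in the gas phase.

One thing remains: where does the step end? Closing the ring to `CC(=O)c1ccc(N2C=C[C@H](C)C2)cc1` brings a reaction energy that comes to -47.6 kcal/mol between the reactant and the product, each at its lowest located minimum, in free energy (low modes after Grimme, 1 M) at ωB97M-V/def2-TZVP//B3LYP-D3(BJ)/def2-SVP in the gas phase.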